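`C[OH:8].[H]/N=[CH:4]\[C:5](=C)C`

Methanol offers a hydroxyl group, with O8 bearing the methyl group and the hydrogen H8, while its partner is an unsaturated imine: the imine carbon C4 has one hydrogen and a double bond to a nitrogen that carries a hydrogen of its own, and C4 is joined to C5, which holds a methyl group and a double bond to a methylene end, as the reaction shows: `C[OH:8].[H]/N=[CH:4]\[C:5](=C)C>>[H]/N=[CH:4]\[O:8]C.C=[CH:5]C`. Sorted by what happens to the bonds, this step stands with steps that start from two molecules, from a public data set, recomputed alike, in which likewise a carbon-hydrogen bond forms, a carbon-oxygen bond forms, a carbon-carbon bond breaks and a hydrogen-oxygen bond breaks. The class takes in which changing bonds share an atom and leaves out all else in a structure; in size the members go up to 10 non-hydrogen atoms. In methanol, O8-H8 breaks. In the imine, C5-C4 breaks; this is the single bond that links the imine carbon to the alkene carbon. H8-C5 forms and O8-C4 forms. At the saddle point, H8, O8, C4 and C5 form a ring of four atoms, and each edge of that ring is one of the changing bonds. New in the products are the carbon-oxygen bond, which gives C4 a methoxy group in place of the alkene carbon, and the carbon-hydrogen bond, which gives C5 a hydrogen beside its methyl group and its methylene double bond; the products are a methoxy-substituted imine and propene. On geometries from B3LYP-D3(BJ)/def2-SVP throughout: electronic energies in the gas phase, with barriers from the separated molecules. This step's barrier reads 76.1 kcal/mol at B3LYP/def2-SVP and 71.9 kcal/mol at B3LYP-D3(BJ)/def2-SVP, a move by -4.2 kcal/mol. Over 69 steps of the class, computed alike, that change has a median of -4.2 kcal/mol; its middle eight tenths run from -5.2 kcal/mol to -3.4 kcal/mol: this step lies inside that span. An estimate for a next step of the class computed alike: its barrier at B3LYP/def2-SVP and the class's median on top, 1.0 kcal/mol either way, for the barrier at B3LYP-D3(BJ)/def2-SVP; eight of ten or more of the counted steps bear that out. This step's own barriers, 76.1 kcal/mol at B3LYP/def2-SVP and 71.9 kcal/mol at B3LYP-D3(BJ)/def2-SVP, differ by 4.2 kcal/mol; the class's median added gives a sum of 71.9 kcal/mol, 0.0 kcal/mol away: within the allowance. This step belongs to the 69 steps counted.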